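The question is which bonds change in the step `c1cn(cn1)[C:6](=[CH2:5])c1c(cccc1)OCc1c(Cl)scc1.C1CCCC[CH:7]1>>c1ccc(OCc2ccsc2Cl)c([C:6]([CH2:5][CH:7]2CCCCC2)n2cncc2)c1`, and how high its barrier is.

As drawn, C6 carries three groups: C5, an imidazole ring joined through a ring nitrogen, and a benzene ring. On that benzene ring, the carbon next to the one bonded to C6 bears an ether oxygen, and a methylene links this oxygen to a thiophene ring carrying chlorine. C5 is a terminal methylene, double-bonded to C6. C7 is the ring carbon of the cyclohexyl radical that bears the unpaired electron and one hydrogen.

The drawing shows an addition of a carbon radical at the methylene end of a vinyl arene.

Comparing the two sides of the drawing, C5-C7 forms and C5-C6 falls to a single bond. No bond breaks. In the product, the unpaired electron is drawn on C6, which keeps both of its ring substituents.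

Two questions about geometry come next. How far apart are C5 and C7 at the saddle, and how long is C5-C6 there? The substrate has C5-C6 at 1.33 Å at the reactant end. The saddle point has a C5-C7 distance of 2.30 Å in the transition structure and a C5-C6 distance of 1.36 Å at the transition state. The product radical has C5-C7 at 1.55 Å at the path's product end and a C5-C6 distance of 1.49 Å at the product end of the path.

What remains is the energy: how high is the step, and where does it come out? Here the zero is the partners' complex, in gas-phase electronic energy. OrbMol v2 (a neural network potential) supplied both geometries and energies.

The calculation gives this step a 6.2 kcal/mol barrier. The same step has a reaction energy of -24.7 kcal/mol, between the minima at either end. A single arrangement and conformer of the partners was followed, and a lower one is not ruled out. The potential was fitted to ωB97M-V in def2-TZVPD.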